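In `C[C:8]1(C)[CH:9]=[CH:6][C:3](Oc2ccccc2)=[CH:7][S:1]1>>C[C:8](C)=[CH:9]/[CH:6]=[C:3](/Oc1ccccc1)[CH:7]=[S:1]`, two methyl groups sit on C8 and a phenoxy group sits on C3, through its oxygen. As drawn, from left to right, this step is a six-electron ring opening of a 2H-thiopyran, in which the bond from sulfur to the saturated ring carbon breaks, to an open-chain thiocarbonyl compound with a cis middle double bond.

What surrounds the bond that breaks? S1 carries no substituent, and its two neighbours in the ring are C8 and C7. C8 has no hydrogen: its four bonds go to S1, C9 and the two methyl carbons. C7 carries one hydrogen and is doubly bonded to C3.

How is the rest of the ring built? It has six atoms, one sulfur and five carbons. The second ring double bond is C9-C6, and each of these two carbons carries one hydrogen. The single bond C6-C3 links the two double bonds.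

Which bonds change? S1-C8 breaks, and no bond forms between atoms that were apart. S1-C7 rises to a double bond, C3-C7 drops to a single bond, C6-C3 rises to a double bond, C9-C6 drops to a single bond, and C8-C9 rises to a double bond.

What is new in the product? The ring is gone. S1 is a terminal atom, bonded to C7 alone, and C8 is an end of the carbon chain, with its two methyl groups on a carbon that is doubly bonded to C9. C3 bears the phenoxy group on a double bond to C6.

Gas phase, electronic energies, barriers from the reactant at its lowest located minimum; the geometries come from B3LYP-D3(BJ)/def2-SVP.

+0.3 kcal/mol: by so much this step's barrier moves from B3LYP-D3(BJ)/def2-SVP, 22.9 kcal/mol, to B3LYP-D3(BJ)/def2-TZVP, 23.2 kcal/mol.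

Over 290 steps of the class, computed alike, that change has a median of +0.3 kcal/mol; its middle eight tenths run from +0.1 kcal/mol to +0.7 kcal/mol: this step lies inside that span.

The class's median move is small, +0.3 kcal/mol, so it is the allowance that counts; what carries over to a next step computed alike is the barrier at B3LYP-D3(BJ)/def2-SVP plus the class's median, with an allowance of 0.4 kcal/mol, as an estimate of the barrier at B3LYP-D3(BJ)/def2-TZVP: the sum lay that near in eight of ten or more of the steps counted.

The bare distance between this step's two barriers is 0.3 kcal/mol; the class's median added gives a sum of 23.2 kcal/mol, 0.0 kcal/mol away: within the allowance.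

The 290 steps counted include this step. On the same geometries the more reliable ωB97M-V/def2-TZVP gives this step a barrier of 31.2 kcal/mol.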